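At the reactant end of the path stands one molecule, `COC(OC)[CH2:9][CH2:1][N+:4](C)(C)[CH2-:6]`. N4 bears four carbon substituents and a formal positive charge. Two of them are methyl groups, one is C6, a methylene carbon with a formal negative charge, and one is C1, the start of a chain. C1 is joined to C9, and C9 is joined to the carbon that carries the two methoxy groups. H9 is one of the two hydrogens on C9. The two formal charges sit on neighbouring atoms, N4 and C6, and the molecule as a whole is neutral. Counting along the chain from C6 over N4, C1 and C9 to H9 gives five atoms, and these are the atoms that react.

The reaction as drawn is `COC(OC)[CH2:9][CH2:1][N+:4](C)(C)[CH2-:6]>>C[N:4](C)[CH3:6].COC(OC)[CH:9]=[CH2:1]`. As drawn, from left to right, this step is an alpha',beta elimination of a free ammonium ylide over five centres, the ylide carbon taking the beta hydrogen, giving an alkene and a tertiary amine. Read off the two sides, H9 leaves C9 and ends on C6, so H9-C6 forms and H9-C9 breaks. C1-N4 breaks as well, and N4 goes off in the tertiary amine `C[N:4](C)[CH3:6]`. C9-C1 rises to a double bond in the alkene `C=CC(OC)OC`. The formal charges on N4 and C6 are gone on the product side. The carbon with the two methoxy groups is untouched on both sides, and so are the two methyl groups on N4.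

Barriers are counted from the minimum at the reactant end of the path; unless something else is named they are given in electronic energy, in the gas phase, at B3LYP-D3(BJ)/def2-SVP. The bond orders are of Wiberg's kind, in the IAO basis. Where on the path does the transition state lie? 17% of the stretch of the path in which the bonds change lies before the transition state. How high is it? The climb to it comes out as a 3.2 kcal/mol barrier at B3LYP-D3(BJ)/def2-SVP in the gas phase, in electronic energy, above the minimum at the reactant end of the path. Beside it stands a 10.6 kcal/mol barrier at ωB97M-V/def2-TZVP//B3LYP-D3(BJ)/def2-SVP in the gas phase, in electronic energy, above the minimum at the reactant end of the path. How far have the bonds come at the transition state? The three forming and breaking bonds have made 16% of their change in bond order at the transition state, on average: by that measure (under 40% early, over 60% late) it is early; where it lies on the way, in per cent of the stretch, is another measure. The path runs in two stages through a single transition state, with no minimum between them.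

For H9 and for C1-N4, the point at 25% of the stretch of the path in which the bonds change has an electronic energy at B3LYP-D3(BJ)/def2-SVP in the gas phase of 2.8 kcal/mol above the minimum at the reactant end of the path, with 2.12 Å for H9-C6 (bond order 0.10), 1.13 Å for H9-C9 (0.84), 1.96 Å for C1-N4 (0.51). Do the bonds change together or one after the other? Along the path C1-N4 changes before H9-C6, and along the path C1-N4 changes before H9-C9. Along the path H9-C9 and H9-C6 change together. At which point of the stretch does each bond pass the middle of its change? C1-N4 has made half of its change by 31% of the stretch of the path in which the bonds change. H9-C6 has made half of its change by 56% of that stretch, and H9-C9 has made half of its change by 56% of that stretch.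

Back at H9 and C1-N4, the point at 97% of the stretch of the path in which the bonds change has an electronic energy at B3LYP-D3(BJ)/def2-SVP in the gas phase of 33.9 kcal/mol below the minimum at the reactant end of the path, with 1.11 Å for H9-C6 (bond order 0.92), 2.27 Å for H9-C9 (0.03), 2.42 Å for C1-N4 (0.10). The point at 97% of that stretch is not the path's end: its energy stands 12.1 kcal/mol above the minimum at the product end of the path. The step as a whole has a -46.0 kcal/mol reaction energy at B3LYP-D3(BJ)/def2-SVP in the gas phase, in electronic energy, between the minima at the two ends of the path.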